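The forecaster thought at once of a ring closure along a conjugated chain. I start from the same drawing. The open chain is `C/[N:2]=[N:3]/[N:9]=[C:8](N)N`. It runs N2, N3, N9, C8. A methyl group sits on N2. Two amino groups sit on C8. The closed form is `C[N:2]1[N:3]=[N:9][C:8]1(N)N`. No atom leaves and no atom moves to another place. The four labelled atoms make a ring of four.

I go through the bonds. C8-N2 forms. C8-N9 drops to a single bond. N3-N9 rises to a double bond. N3-N2 drops to a single bond. Two double bonds of the chain are exchanged for one double bond in the ring and one new single bond.

Now the forecaster's reasoning, retold briefly. The forecaster reasoned that the open chain should be stabilised by conjugation of its two double bonds. It reasoned that the two amino groups on the carbon end should push electron density into the chain. The forecaster expected that donation to vanish once the carbon is saturated. It also expected the small ring to be costly to make. The forecaster concluded that the product should lie above the reactant. From that it inferred that the transition state should look like the product, and that the new bond should already be rather short there. For the barrier, the forecaster argued that several costs would come on top of each other. These would be the intrinsic cost of closing four atoms, the lost donation and the cost of the ring. The guess for the barrier should therefore be a high one.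

I turn to the calculation, geometry to begin with. At the saddle point it gives C8-N2 measuring 1.86 Å at the transition state. At the far end it gives C8-N2 measuring 1.52 Å at the product end of the path. How far has the bonding gone? A convention is needed here: by bond order is meant the Wiberg bond order in the IAO basis, by charge the IAO charge, at B3LYP-D3(BJ)/def2-SVP. The calculation finds a C8-N2 bond order of 0.49 at the transition state, and C8-N2 has covered 55% of the way to its product bond order. Around the ring it finds a C8-N9 bond order of 1.00, an N3-N9 bond order of 1.59 and an N3-N2 bond order of 1.35. As for the course of the path, the path runs in one stage.

What about the charges on the two ends that join? For the carbon the calculation gives a charge of 0.37 e on C8 at the reactant end of the path and a charge of 0.39 e on C8 at the transition state. For the nitrogen it gives a charge of -0.24 e on N2 at the reactant end of the path and a charge of -0.26 e on N2 at the transition state.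

Now I need energies. For these, energies are given in electronic energy at ωB97M-V/def2-TZVP//B3LYP-D3(BJ)/def2-SVP in the gas phase, unless something else is named, and a barrier is counted from the minimum at the reactant end of the path. The calculation yields a reaction energy of 15.7 kcal/mol in electronic energy between the minima at the two ends of the path at ωB97M-V/def2-TZVP//B3LYP-D3(BJ)/def2-SVP in the gas phase. How high is the climb? According to the calculation, the same saddle point gives a barrier in electronic energy above the minimum at the reactant end of the path in the gas phase of 32.1 kcal/mol at B3LYP-D3(BJ)/def2-SVP, 31.2 kcal/mol at M06-2X/def2-TZVP and 28.7 kcal/mol at ωB97M-V/def2-TZVP.

I take the guesses one at a time. On the new bond: the blind forecast of 1.98 Å for C8-N2 at the transition state came out 0.12 Å too long, which counts as a hit. On the place of the saddle point along the path: the blind forecast that the transition state would be late does not hold: the saddle point is central. On the height: the blind forecast of 38.0 kcal/mol for the barrier in electronic energy above the minimum at the reactant end of the path at ωB97M-V/def2-TZVP//B3LYP-D3(BJ)/def2-SVP in the gas phase came out 9.3 kcal/mol too high.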